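Let us begin at the board with what is drawn. Here is one molecule, `Fc1ccc([C:3]#[N+:5][O-:1])cc1`, a nitrile oxide: a fluorophenyl ring sits on the carbon C3, C3 is triply bonded to N5, and N5 carries the oxygen O1 with its negative charge. Here is the other, `c1csc([C:6]#[CH:2])c1`, a terminal alkyne: a thiophene ring sits on C6, and C2 at the other end of the triple bond carries a hydrogen.

The two ends of the alkyne can meet the two ends of the nitrile oxide in two ways, and we write both out. In one, C3-C6 and O1-C2 form: `Fc1ccc([C:3]#[N+:5][O-:1])cc1.c1csc([C:6]#[CH:2])c1>>Fc1ccc(-[c:3]2[n:5][o:1][cH:2][c:6]2-c2cccs2)cc1`. This is the substituted carbon at carbon path: the carbon bearing the thiophene ring bonds to carbon. In the other, C3-C2 and O1-C6 form: `Fc1ccc([C:3]#[N+:5][O-:1])cc1.c1csc([C:6]#[CH:2])c1>>Fc1ccc(-[c:3]2[n:5][o:1][c:6](-c3cccs3)[cH:2]2)cc1`. This is the substituted carbon at oxygen path: the carbon bearing the thiophene ring bonds to oxygen. Either way two new bonds form and the product is a five-membered isoxazole ring, `Fc1ccc(-[c:3]2[n:5][o:1][cH:2][c:6]2-c2cccs2)cc1` on the one path and `Fc1ccc(-[c:3]2[cH:2][c:6](-c3cccs3)[o:1][n:5]2)cc1` on the other. In the first product the fluorophenyl ring and the thiophene ring sit on neighbouring ring atoms, C3 and C6; in the second, C2 with its hydrogen stands between them.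

What would one guess from the structures alone? The forecaster reasoned that C3 would be the electrophilic end of the nitrile oxide and O1 the nucleophilic end. The forecaster thought that the thiophene ring would push electron density onto C2 and make it the reactive end of the alkyne. It reasoned that pairing C2 with C3 would give the better electronic match. The other orientation would bring the thiophene ring right beside the fluorophenyl ring as the ring closes, and that should add to the barrier. The forecaster expected that the substituted carbon at oxygen path would have the lower barrier.

Now to the calculation: what follows is electronic energy at ωB97M-V/def2-TZVP on geometries from B3LYP-D3(BJ)/def2-SVP in the gas phase, with each barrier counted from the separated molecules, wherever nothing else is named. The blind forecast that the substituted carbon at oxygen path would have the lower barrier does not hold: the barrier in electronic energy above the separated molecules at ωB97M-V/def2-TZVP//B3LYP-D3(BJ)/def2-SVP in the gas phase on the substituted carbon at oxygen path, 14.9 kcal/mol, and that on the substituted carbon at carbon path, 14.1 kcal/mol, are about the same.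

With those two heights on the board, we walk each path up to its saddle point and ask what the bonds are doing there. On both paths the reacting atoms form a ring of five atoms at the transition state, and we watch the two forming bonds. To follow them we need a measure: bond orders are Wiberg bond orders in the IAO basis, at B3LYP-D3(BJ)/def2-SVP.

We take the substituted carbon at carbon path to begin with. C3-C6 has covered 21% of the way to its product bond order at the transition state of the substituted carbon at carbon path, and O1-C2 has covered 22% of the way to its product bond order. At the transition state of the substituted carbon at carbon path, O1-C2 and C3-C6 are about equally far along.

Now we move to the substituted carbon at oxygen path, where the two alkyne carbons have swapped their partners. C3-C2 has covered 22% of the way to its product bond order at the transition state of the substituted carbon at oxygen path, and O1-C6 has covered 15% of the way to its product bond order.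

Now the gap, the question we began with. Setting the two barriers side by side, the barrier in electronic energy above the separated molecules at ωB97M-V/def2-TZVP//B3LYP-D3(BJ)/def2-SVP in the gas phase of the substituted carbon at carbon path and that of the substituted carbon at oxygen path lie 0.8 kcal/mol apart, which counts as about the same. The substituted carbon at carbon path and the substituted carbon at oxygen path lie too close to name a winner.

What can we say about the two saddle points themselves? We ask where each stands along its path: the transition state is early in both paths. Next we put the two forming bonds of each path on one scale. The mean share of their change in bond order that the two forming bonds have made at the transition state of the substituted carbon at oxygen path, 18%, and that at the transition state of the substituted carbon at carbon path, 22%, are about the same. One further quantity sets the two transition states side by side: the synchronicity at the transition state of the substituted carbon at carbon path, 0.96, is larger than that at the transition state of the substituted carbon at oxygen path, 0.80.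

Past the saddle points the two paths end in different isoxazoles, and each comes to its own reaction energy. The reaction energy in electronic energy between the separate, relaxed molecules of the two sides at ωB97M-V/def2-TZVP//B3LYP-D3(BJ)/def2-SVP in the gas phase on the substituted carbon at oxygen path, -85.5 kcal/mol, is lower than that on the substituted carbon at carbon path, -82.7 kcal/mol. We finish on a second pair of barriers: the barrier in electronic energy above the separated molecules at B3LYP-D3(BJ)/def2-SVP in the gas phase on the substituted carbon at oxygen path, 10.4 kcal/mol, and that on the substituted carbon at carbon path, 10.3 kcal/mol, are about the same.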